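How much does the shape of a ring of reacting atoms weigh in a barrier, when every bond that changes is the same on both paths? A sceptic starts from the drawing, and here the drawing is `COc1ccc([C:2]([O:6][CH2:7][CH:5]=[CH2:3])=[CH2:4])cc1`. C2 carries the benzene ring with its methoxy group, a double bond to the methylene carbon C4, and a single bond to O6. O6 is joined to C7, C7 to C5, and C5 holds a double bond to the terminal carbon C3. The two ends of this chain, C3 and C4, are the atoms to watch.

What happens to them? The change as drawn is `COc1ccc([C:2]([O:6][CH2:7][CH:5]=[CH2:3])=[CH2:4])cc1>>COc1ccc([C:2](=[O:6])[CH2:4][CH2:3][CH:5]=[CH2:7])cc1`. Reading the labels across the arrow, C4-C3 forms and O6-C7 breaks. C2-O6 rises to a double bond, C7-C5 rises to a double bond, C4-C2 drops to a single bond and C5-C3 drops to a single bond. The product, `[CH2:7]=[CH:5][CH2:3][CH2:4][C:2](=[O:6])c1ccc(OC)cc1`, is a ketone with the benzene ring on its carbonyl carbon and a chain ending in a double bond between C5 and C7.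

Now the fork. The list of bonds gives no way to tell the two paths apart: they start from the same molecule, end in the same product, and make and break the same bonds. They go by two names, the boat path and the chair path. On each, the reacting atoms form a ring of six atoms: C2, C4, C3, C5, C7 and O6. At the boat saddle point these six lie roughly as in the boat form of cyclohexane, at the chair saddle point roughly as in the chair form. What has to be established is plain enough. How long are the two changing bonds at each saddle point? How far has each come? How high is each barrier? And which difference between the saddle points goes along with the barrier?

Talk of how far a bond has come needs its terms: the bond orders are of Wiberg's kind, in the IAO basis and the charges are IAO charges, at B3LYP-D3(BJ)/def2-SVP. Take the boat path. Its saddle point has 2.40 Å for C4-C3 and 1.92 Å for O6-C7 at the boat transition state. Which of the two bonds has come further there? At the boat transition state, C4-C3 is less advanced than O6-C7. The chair saddle point is the next to inspect: it has 2.31 Å for C4-C3 and 1.86 Å for O6-C7 at the chair transition state. Where along the paths do these two structures lie? The transition state is central in both paths.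

Lengths are one thing, heights another, and heights need their terms too: the level is ωB97M-V/def2-TZVP//B3LYP-D3(BJ)/def2-SVP in the gas phase, the energies are given in electronic energy and a barrier is counted from the reactant at its lowest located minimum, unless something else is named. With that fixed, the question of height can be put to the two paths. From the chair path to the boat path the barrier in electronic energy above the reactant at its lowest located minimum at ωB97M-V/def2-TZVP//B3LYP-D3(BJ)/def2-SVP in the gas phase goes up by 4.9 kcal/mol, from 28.8 kcal/mol to 33.7 kcal/mol. The pair then has its verdict: the chair path is favoured over the boat path, of the paths computed.

A sceptic checks the surroundings of that verdict. How do the reaction energies stand? The reaction energy in electronic energy between the reactant and the product, each at its lowest located minimum at ωB97M-V/def2-TZVP//B3LYP-D3(BJ)/def2-SVP in the gas phase on the chair path, -22.4 kcal/mol, and that on the boat path, -22.4 kcal/mol, are about the same. And how do the two barriers stand at the level of the geometries? The barrier in electronic energy above the reactant at its lowest located minimum at B3LYP-D3(BJ)/def2-SVP in the gas phase on the boat path, 27.8 kcal/mol, is higher than that on the chair path, 23.8 kcal/mol. Do the atoms of the changing bonds carry different charges at the two saddle points? The two paths are about the same in the charge on C4, the charge on O6, the charge on C7 and the charge on C3, all at the transition state.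

The distances remain, bond by bond. C4-C3 at the boat transition state, 2.40 Å, is longer than that bond at the chair transition state, 2.31 Å, and O6-C7 at the chair transition state, 1.86 Å, is shorter than that bond at the boat transition state, 1.92 Å. Does the barrier go along with the C4-C3 distance at the transition state?

In this pair the lower barrier in electronic energy above the reactant at its lowest located minimum at ωB97M-V/def2-TZVP//B3LYP-D3(BJ)/def2-SVP in the gas phase goes with the shorter C4-C3 distance at the transition state.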